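In the reaction `C/[N:4]=[CH:9]\C.O[CH2:8][CH2:3][NH2:2]>>C[N:4]([C@@H:9](C)[NH2+:2][CH2-:3])[CH2:8]O`, two bonds have to be made, N2-C9 and C8-N4, and one has to be broken, C8-C3. C9-N4 drops to a single bond. On the left of the arrow, C8 carries the hydroxyl group and is bonded to C3; on the right, it carries the hydroxyl group and is bonded to N4. N2 stays bonded to C3, and C9 keeps its methyl group. The product as drawn has a positive formal charge on N2 and a negative one on C3.

The saddle point of this step and the minima on both sides were optimised at B3LYP-D3(BJ)/def2-SVP, and every other level here is a single point on those structures. How high is the barrier at the geometry's own level? Energies are given in electronic energy at B3LYP-D3(BJ)/def2-SVP in the gas phase, unless something else is named, and a barrier is counted from the separated molecules. The calculation finds a barrier of 86.5 kcal/mol in electronic energy above the separated molecules at B3LYP-D3(BJ)/def2-SVP in the gas phase.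

Three further levels stand open, and the same two questions go to each: what barrier does it give, and how far does that number lie from the value at the geometry's own level?

Take B3LYP/def2-SVP, which shares the basis set of the geometry's own level. This single point has a barrier of 94.2 kcal/mol in electronic energy above the separated molecules at B3LYP/def2-SVP//B3LYP-D3(BJ)/def2-SVP in the gas phase. In electronic energy in the gas phase, the change from B3LYP-D3(BJ)/def2-SVP to B3LYP/def2-SVP//B3LYP-D3(BJ)/def2-SVP raises the barrier, counted from the separated molecules, by 7.7 kcal/mol.

What of M06-2X/def2-TZVP, with another functional and another basis set? Here the calculation has a barrier of 97.4 kcal/mol in electronic energy above the separated molecules at M06-2X/def2-TZVP//B3LYP-D3(BJ)/def2-SVP in the gas phase. In electronic energy in the gas phase, the change from B3LYP-D3(BJ)/def2-SVP to M06-2X/def2-TZVP//B3LYP-D3(BJ)/def2-SVP raises the barrier, counted from the separated molecules, by 10.9 kcal/mol.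

And what of ωB97M-V/def2-TZVP, with the basis set of the level just taken and a functional of its own? On those structures the single point arrives at a barrier of 99.4 kcal/mol in electronic energy above the separated molecules at ωB97M-V/def2-TZVP//B3LYP-D3(BJ)/def2-SVP in the gas phase. In electronic energy in the gas phase, the change from B3LYP-D3(BJ)/def2-SVP to ωB97M-V/def2-TZVP//B3LYP-D3(BJ)/def2-SVP raises the barrier, counted from the separated molecules, by 13.0 kcal/mol.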